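`[CH:9]#[N+:2][O-:6].CCO[C:3]1=[CH:4]C(=O)CCC1>>CCO[C@:3]12CCCC(=O)[C@H:4]1[O:6][N:2]=[CH:9]2`

`[CH:9]#[N+:2][O-:6].O=C1CCC[C:3](Cl)=[CH:4]1>>O=C1CCC[C@:3]2(Cl)[CH:9]=[N:2][O:6][C@H:4]12`

Read from left to right, both reactions drawn here are of one class: each is a 1,3-dipolar cycloaddition of a nitrile oxide to an alkene.

The single change between the two structures is the group on C3: the ethoxy member carries an ethoxy group there, attached through its oxygen, and the chloro member carries a chlorine atom. One partner in both reactions is the same nitrile oxide. Its C9 bears one hydrogen and is triple-bonded to N2, which has a formal positive charge and is bonded to O6, which has a formal negative charge. The other partner is a cyclohexenone, a six-membered ring with a ketone carbonyl. Its C3-C4 double bond lies in the ring, with C4 bearing one hydrogen and bonded to the carbonyl carbon. Two bonds form, C9-C3 and O6-C4, and no bond breaks as drawn. C3-C4 drops to a single bond, and C9-N2 drops to a double bond. The varied group therefore sits directly on a reacting atom, at one end of the new bond C9-C3. Each product is a bicyclic isoxazoline: C3, C4, O6, N2 and C9 make up a ring of five atoms, fused through C3-C4 to the six-membered ketone ring, and C3 keeps its ethoxy group or chlorine atom.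

One set of geometries, from B3LYP-D3(BJ)/def2-SVP, serves both levels; at 1.0 kcal/mol or less a gap counts as too close to call; the zero of both barriers is the separated molecules; electronic energy and the gas phase apply to every barrier here. The ethoxy member comes to a barrier of 29.0 kcal/mol at M06-2X/def2-TZVP, the chloro member to one of 22.2 kcal/mol: the chloro member has the lower barrier, by 6.8 kcal/mol. At ωB97M-V/def2-TZVP, the ethoxy member has a barrier of 25.7 kcal/mol and the chloro member one of 19.2 kcal/mol: the two lie 6.5 kcal/mol apart, and the chloro member has the lower barrier. The ethoxy member's barrier moves by -3.3 kcal/mol from M06-2X/def2-TZVP to ωB97M-V/def2-TZVP, the chloro member's by -3.0 kcal/mol; the chloro member's barrier less the ethoxy member's makes a gap of -6.8 kcal/mol before the change and of -6.5 kcal/mol after, a move of 0.3 kcal/mol. Over 865 counted pairs, made of 961 reactions of this class, by size, the median move is 3.1 kcal/mol for a barrier and 0.2 kcal/mol for a gap, and eight gaps of ten move by 0.6 kcal/mol or less; the order that is called at M06-2X/def2-TZVP, in 479 pairs, stands at ωB97M-V/def2-TZVP in 462, is turned round in none and is too close to call in 17; the count takes in this pair too. For a further pair of this class, the gap at M06-2X/def2-TZVP stands for the gap at ωB97M-V/def2-TZVP, give or take 0.6 kcal/mol in eight cases of ten; the barriers themselves move at least twice as far: 3.1 kcal/mol in the median against 0.2 kcal/mol; these numbers leave aside how near either level comes to the truth. Here the gap moves by 0.3 kcal/mol, which is within the allowance of 0.6 kcal/mol; the order of the two holds, with the chloro member the lower at M06-2X/def2-TZVP as at ωB97M-V/def2-TZVP.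

How often such an estimate holds was counted on some computed cases of the class; for further cases it may hold less often.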